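Notes to self on the four-ring closure between an acid carbonyl and an amidine. The forecaster could see the two drawn reactants, the drawn product, the list of bonds that change, and the method and medium being asked about. It could see no energy, no geometry and no bond order from the calculation. Everything it said had to come from the connectivity.

The whole step as drawn is `C[C:5](O)=[O:1].[H]/[N:8]=[C:3](/C)N>>C[C@@:5]1(O)[O:1][C@@:3](C)(N)[NH:8]1`. For names, partner A is `C[C:5](=[O:1])O`, which bears O1 and C5, and partner B is `[H]/[N:8]=[C:3](/C)N`, which bears C3 and N8. In the drawing C5 carries a methyl group and a hydroxyl group and is doubly bonded to O1. C3 carries a methyl group and an amino group and is doubly bonded to N8, which holds one hydrogen. In the product `C[C@:3]1(N)[NH:8][C@:5](C)(O)[O:1]1` the four labelled atoms make up a ring of four. C5-N8 forms and O1-C3 forms. C5-O1 drops to a single bond, and C3-N8 drops to a single bond too.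

Now the reasoning from structure alone. The forecaster reasoned that a symmetric closure of two double bonds would be electronically disfavoured, so that the step should run in a polar and uneven way. It thought N8 to be the best nucleophile on offer and C5 the best electrophile, so it expected their bond to be fairly short at the saddle point. The forecaster pictured O1 swinging onto C3 only once charge had built up, and it expected that contact to be still clearly elongated there. The forecaster argued that a four-membered ring made from two stable planar partners should cost energy overall, and it concluded that the transition state would be late. The forecaster held that a closure of this kind without a proton relay should face a high barrier.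

On to the calculated saddle point, geometry before energy. The reacting atoms sit in the ring of four, and the structure has a single imaginary frequency of 454i cm-1. The geometry shows lengths of 1.56 Å for C5-N8 and 2.17 Å for O1-C3 at the transition state. For reference, the finished ring has C5-N8 measuring 1.45 Å at the product end of the path and O1-C3 measuring 1.46 Å.

How far has each bond got? A word on definitions: bond orders are Wiberg bond orders in the IAO basis, at B3LYP-D3(BJ)/def2-SVP. By that yardstick the bond order of C5-N8 at the transition state, 0.79, is larger than that of O1-C3, 0.19. Put as progress, C5-N8 has covered 80% of the way to its product bond order at the transition state, while O1-C3 has covered 22% of the way to its product bond order. The two old double bonds show a C5-O1 bond order of 1.20 and a C3-N8 bond order of 1.24. For the overall position, on average the two forming bonds stand at 51% of their change in bond order. On the course of events, along the path the bonds change in one stage, and along the path O1-C3 lags behind C5-N8. The motion at the top is worth a note as well: O1-C3 makes up 78% of the stretching of the two forming bonds in the imaginary mode.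

Which way do the frontier orbitals point? The calculation says that the gap from the HOMO of partner B to the LUMO of partner A at B3LYP-D3(BJ)/def2-SVP, 6.6 eV, is smaller than the gap from the HOMO of partner A to the LUMO of partner B at B3LYP-D3(BJ)/def2-SVP, 8.6 eV.

Then the energies. The convention for these notes: energies are given in electronic energy at ωB97M-V/def2-TZVP//B3LYP-D3(BJ)/def2-SVP in the gas phase, unless something else is named, and a barrier is counted from the separated molecules. The calculation gives a 36.1 kcal/mol barrier in electronic energy above the separated molecules at ωB97M-V/def2-TZVP//B3LYP-D3(BJ)/def2-SVP in the gas phase. As a check across methods, the same saddle point gives a barrier in electronic energy above the separated molecules in the gas phase of 35.4 kcal/mol at B3LYP-D3(BJ)/def2-SVP, 37.7 kcal/mol at M06-2X/def2-TZVP and 36.1 kcal/mol at ωB97M-V/def2-TZVP. What does it cost to bend each partner into shape? Here the electronic distortion energy of partner A at B3LYP-D3(BJ)/def2-SVP in the gas phase, 43.3 kcal/mol, is larger than that of partner B, 9.6 kcal/mol. Set against that cost, the calculation gives an electronic interaction energy of -17.4 kcal/mol between the two distorted partners at the transition state at B3LYP-D3(BJ)/def2-SVP in the gas phase.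

Last, the guesses, item by item. On the height of the climb, the blind forecast of 38.0 kcal/mol for the barrier in electronic energy above the separated molecules at ωB97M-V/def2-TZVP//B3LYP-D3(BJ)/def2-SVP in the gas phase came out 1.9 kcal/mol too high, which counts as a hit. On where the saddle point sits along the way, the blind forecast that the transition state would be late does not hold: this is a central transition state. On the nitrogen-to-carbon contact, the blind forecast of 1.75 Å for C5-N8 at the transition state came out 0.19 Å too long. On the oxygen-to-carbon contact, the forecast of 2.10 Å for O1-C3 came out 0.07 Å too short, which counts as a hit.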